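`Fc1c(F)c(F)c([C@@H:1]([CH2:9][CH:5]=[CH2:4])[CH:6]=[CH2:3])c(F)c1F`

Start with C1: what do you see on it? It carries a hydrogen, a benzene ring with five fluorine atoms, a vinyl group through C6 and an allyl group through C9. So C1 stands between two carbon-carbon double bonds: C6=C3 is one atom away from it, and C5=C4 is two atoms away. What sits on the far ends of those double bonds? Nothing but hydrogen: C3 and C4 are both methylene ends.

Here is the step as drawn: `Fc1c(F)c(F)c([C@@H:1]([CH2:9][CH:5]=[CH2:4])[CH:6]=[CH2:3])c(F)c1F>>Fc1c(F)c(F)c(/[CH:1]=[CH:6]\[CH2:3][CH2:4][CH:5]=[CH2:9])c(F)c1F`

Which bonds change? C4-C3 forms and C9-C1 breaks. C5-C9 rises to a double bond, and so does C1-C6. C4-C5 drops to a single bond, and so does C6-C3. The fluorinated ring stays on C1 throughout.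

As drawn, from left to right, this step is a Cope rearrangement.

Where do the structures come from? The saddle point and the minima on both sides were optimised at B3LYP-D3(BJ)/def2-SVP in gas phase. At that saddle point the reacting atoms form a ring of six atoms, a chair. The levels M06-2X/6-31G(d) and ωB97M-V/def2-TZVP are single points on those geometries.

That leaves two open questions for you. What does each change of level do to the barrier? And how high is the barrier at each level?

One convention before any energy: energies are given in electronic energy at B3LYP-D3(BJ)/def2-SVP in the gas phase and a barrier is counted from the reactant at its lowest located minimum, unless something else is named.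

Take the shifts now. According to the calculation, in electronic energy in the gas phase, the change from B3LYP-D3(BJ)/def2-SVP to M06-2X/6-31G(d)//B3LYP-D3(BJ)/def2-SVP raises the barrier, counted from the reactant at its lowest located minimum, by 4.0 kcal/mol. Turning to the next level, the calculation finds that in electronic energy in the gas phase, the change from B3LYP-D3(BJ)/def2-SVP to ωB97M-V/def2-TZVP//B3LYP-D3(BJ)/def2-SVP raises the barrier, counted from the reactant at its lowest located minimum, by 8.0 kcal/mol.

And the barriers themselves, in the same order of levels? In the computed energies, keeping the structures of the saddle point and of the minima on both sides as B3LYP-D3(BJ)/def2-SVP gave them, the barrier in electronic energy above the reactant at its lowest located minimum in the gas phase is 34.0 kcal/mol at B3LYP-D3(BJ)/def2-SVP, 38.0 kcal/mol at M06-2X/6-31G(d) and 42.0 kcal/mol at ωB97M-V/def2-TZVP.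

Now look at the two ends of the path: what separates reactant and product? The calculation yields a reaction energy of -2.7 kcal/mol between the reactant and the product, each at its lowest located minimum, in electronic energy at B3LYP-D3(BJ)/def2-SVP in the gas phase. Next comes a reaction energy of -2.3 kcal/mol between the reactant and the product, each at its lowest located minimum, in electronic energy at M06-2X/6-31G(d)//B3LYP-D3(BJ)/def2-SVP in the gas phase. The third level in the series computes a reaction energy of -1.0 kcal/mol between the reactant and the product, each at its lowest located minimum, in electronic energy at ωB97M-V/def2-TZVP//B3LYP-D3(BJ)/def2-SVP in the gas phase.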